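`CC[N-:9]/[N+:5](C)=[N:6]/C.FC(F)(F)[C:2]#[CH:4]>>CC[N:9]1[N:5](C)[N:6](C)[C:2](C(F)(F)F)=[CH:4]1`

`CC[N-:9]/[N+:5](C)=[N:6]/C.CS[C:2]#[CH:4]>>CC[N:9]1[N:5](C)[N:6](C)[C:2](SC)=[CH:4]1`

As drawn, from left to right, either reaction is a 1,3-dipolar cycloaddition of an azimine to an alkyne.

One group is all that separates the two drawings: on C2 of the alkyne, the trifluoromethyl member carries a trifluoromethyl group, and the methylthio member carries a methylthio group, joined to C2 through its sulfur. Everything else is shared. The azimine is the same open chain of three nitrogens in both reactions. N9 at one end carries an ethyl group and the formal negative charge, N5 in the middle carries a methyl group and the formal positive charge, and N6 at the other end carries a methyl group and is drawn double-bonded to N5. The alkyne is terminal: C4 carries a hydrogen. In both members two bonds form, N6-C2 and N9-C4, and no bond breaks as drawn. N6-N5 drops to a single bond, and C2-C4 goes from a triple to a double bond. The changed group sits on a reacting atom: C2 takes the new bond to N6. Each product is a neutral five-membered ring of N9, N5, N6, C2 and C4, with its one double bond between C2 and C4.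

Every barrier below is an electronic energy at B3LYP-D3(BJ)/def2-SVP; for either member a barrier is the height above the separated molecules; no structure is optimised anew in the solvent model: the geometries are the gas-phase ones; which barrier is the lower is said only for gaps over 1.0 kcal/mol.

In the gas phase, the trifluoromethyl member has a barrier of 14.0 kcal/mol and the methylthio member one of 18.2 kcal/mol; the trifluoromethyl member's is the lower by 4.2 kcal/mol.

In a conductor-like polarizable continuum model of acetonitrile the calculation gives 12.7 kcal/mol for the trifluoromethyl member and 17.2 kcal/mol for the methylthio member; between the two lies a gap of 4.5 kcal/mol, the trifluoromethyl member being the lower.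

Between the gas phase and the conductor-like model of acetonitrile the two barriers move by -1.3 kcal/mol (the trifluoromethyl member) and -1.0 kcal/mol (the methylthio member): the gap (the methylthio member's barrier less the trifluoromethyl member's) goes from +4.2 kcal/mol to +4.5 kcal/mol and so moves by 0.3 kcal/mol.

Taking the counted pairs of the class together, 354 pairs of 297 reactions, by size, the median move is 3.7 kcal/mol for a barrier and 1.1 kcal/mol for a gap, and eight gaps of ten move by 2.1 kcal/mol or less; taken over the 213 pairs whose gap is called in the gas phase: the same order in the conductor-like model of acetonitrile in 173, the other order in 2, too close to call in 38; this pair is one of those counted.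

If a further pair of this class is in question, the estimate of the gap in the conductor-like model of acetonitrile is the gap in the gas phase, to within 2.1 kcal/mol in eight cases of ten; a barrier by itself moves by 3.7 kcal/mol in the median, at least twice as far as a gap (1.1 kcal/mol); none of these numbers says how accurate the continuum model is.

For this pair the gap's move is 0.3 kcal/mol: within the 2.1 kcal/mol that covers eight cases of ten; and the order stands: the lower barrier is the trifluoromethyl member's in the gas phase and in the conductor-like model of acetonitrile.

How often such an estimate holds was counted on some computed cases of the class; for further cases it may hold less often.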